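In `CC[C:6](=[CH2:9])[N-:2][N+:3]#[C:5]c1ccccc1>>CC[C:6]1=[N:2][N:3]=[C:5](c2ccccc2)[CH2:9]1`, the bond to be made is C5-C9, and no bond is broken outright. The step drawn here, read from left to right, is a 1,5-electrocyclisation of an N-vinyl nitrile imine.

The reactant is an open chain apart from its phenyl ring, and its reacting atoms form a chain of five: C9, C6, N2, N3 and C5. C9 is a methylene end, joined to C6 by a double bond. C6 carries an ethyl group and is also bonded to N2. N2 bears a formal negative charge and has no substituent beyond its two neighbours in the chain. N3 bears a formal positive charge and is joined to C5 by a triple bond. C5 carries the phenyl group, and its only other bonding partner is N3. The two ends of the chain, C9 and C5, are therefore the atoms that have to meet.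

In the product, the new C5-C9 bond closes a five-membered ring of C5, C9, C6, N2 and N3, and neither formal charge remains. C6-C9 drops to a single bond. N2-C6 rises to a double bond. C5-N3 drops to a double bond. N2-N3 is drawn as a single bond on both sides of the arrow. C9 is now a ring methylene between C5 and C6, with the same two hydrogens that it bears in the reactant, and no hydrogen moves in the step as drawn. The ethyl group stays on C6 and the phenyl group on C5, both outside the new ring.

Electronic energies in the gas phase, barriers from the reactant at its lowest located minimum; both levels on geometries from B3LYP-D3(BJ)/def2-SVP. -1.3 kcal/mol: by so much this step's barrier moves from B3LYP-D3(BJ)/def2-SVP, 17.2 kcal/mol, to B3LYP-D3(BJ)/def2-TZVP, 15.9 kcal/mol. In its class, 100 steps computed alike, the same change comes to -1.2 kcal/mol in the median and to between -1.5 kcal/mol and -0.8 kcal/mol in eight of ten: this step lies inside that span. In eight of ten or more of these steps the class's median, added to the barrier at B3LYP-D3(BJ)/def2-SVP, gave the barrier at B3LYP-D3(BJ)/def2-TZVP to within 0.4 kcal/mol: on a next step of the class computed alike allow for that much. For this step too the sum came within the allowance: 16.0 kcal/mol, 0.1 kcal/mol from its barrier at B3LYP-D3(BJ)/def2-TZVP; without the median added the miss is 1.3 kcal/mol; this step is one of the 100 steps counted.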